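`C[Si](C)(C)O/[CH:2]=[CH:5]/[CH2:3][B:9]1OCCO1>>C[Si](C)(C)O[C@H:2]([CH:5]=[CH2:3])[B:9]1OCCO1`

`Brc1ccc(/[CH:2]=[CH:5]/[CH2:3][B:9]2OCCO2)cc1>>Brc1ccc([C@H:2]([CH:5]=[CH2:3])[B:9]2OCCO2)cc1`

Taken from left to right as drawn, the one reaction is a 1,3-borotropic shift of an allylboron compound and so is the other.

A single group separates the two reactions: the trimethylsiloxy member has a trimethylsiloxy group on C2, and the 4-bromophenyl member has a 4-bromophenyl group there. On the left-hand side of each reaction stands an allylboron compound: B9, part of a five-membered ring with two oxygen atoms and two carbon atoms, is bonded to the methylene carbon C3, C3 is bonded to C5, and C5 is joined to C2 by a double bond. On the right-hand side stands an isomer of that compound, with B9 bonded to C2 and a terminal vinyl group made up of C5 and C3. In both members the new bond B9-C2 forms and B9-C3 breaks. C5-C2 drops to a single bond, and C3-C5 rises to a double bond. The varied group sits on C2, an atom whose bonds change, on each side. On the left-hand side C2 is an alkene carbon bearing the group and a hydrogen atom; on the right-hand side C2 bears the group, a hydrogen atom, B9 and C5, and is a stereocentre. In the trimethylsiloxy member the oxygen atom of the group is bonded to C2, and the silicon atom lies one atom further off. In the 4-bromophenyl member a carbon of the benzene ring is bonded to C2, and the bromine atom stands on the ring carbon para to it.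

Structures are not part of the comparison: reactants and products are the gas-phase ones in both media; neither the kind of energy nor the level changes: each number is an electronic reaction energy at B3LYP-D3(BJ)/def2-SVP; reaction energies are ranked with their signs, the more negative being the lower, and not ranked at 1.0 kcal/mol or less apart; either member's reaction energy is a difference between the reactant and the product, each at its lowest located minimum: right-hand side less left-hand side.

In the gas phase the reaction energy of the trimethylsiloxy member is 8.5 kcal/mol and that of the 4-bromophenyl member 6.1 kcal/mol; the 4-bromophenyl member's reaction energy is the lower of the two, by 2.4 kcal/mol.

In a conductor-like polarizable continuum model of acetonitrile, 7.8 kcal/mol is computed as the reaction energy of the trimethylsiloxy member, 6.4 kcal/mol as that of the 4-bromophenyl member; the difference comes to 1.4 kcal/mol, and the lower value belongs to the 4-bromophenyl member.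

The difference, the 4-bromophenyl member's reaction energy less the trimethylsiloxy member's, is itself a reaction energy: that of a formal exchange, the 4-bromophenyl member's reaction run forwards and the trimethylsiloxy member's run backwards.

The trimethylsiloxy member's reaction energy shifts by -0.7 kcal/mol between the gas phase and the conductor-like model of acetonitrile; the 4-bromophenyl member's shifts by +0.3 kcal/mol; that takes the difference from -2.4 kcal/mol to -1.4 kcal/mol: a change of 1.0 kcal/mol.

For this class the count runs over 88 pairs, which draw on 89 reactions: signs aside, the median is 0.3 kcal/mol for a reaction energy's shift and 0.4 kcal/mol for a difference's change, and 0.7 kcal/mol bounds the change in eight pairs out of ten; ranking is possible in the gas phase for 69 pairs: in the conductor-like model of acetonitrile the ranking comes out the same in 68, opposite in none, too close to call in 1; this pair was itself counted.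

On a further pair from this class, take the difference as it stands in the gas phase and use that value in the conductor-like model of acetonitrile: eight pairs out of ten stay within 0.7 kcal/mol; the lower member stays the lower in 68 of 69 pairs that can be ranked; here the difference is no steadier than a single reaction energy, whose median shift is 0.3 kcal/mol against 0.4 kcal/mol; whether the continuum model is right in itself, these counts do not say.

For this pair the rule is off by 1.0 kcal/mol, a miss outside the 0.7 kcal/mol that covers eight pairs in ten; the ranking is the same both times: the 4-bromophenyl member lies lower in the gas phase and in the conductor-like model of acetonitrile.

How often such an estimate holds was counted on some computed cases of the class; for further cases it may hold less often.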